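In `COC(=O)[C:7](/[CH:5]=[N:9]/C1OCCO1)=[N+:6]=[N-:1]>>COC(=O)[c:7]1[cH:5][n:9](C2OCCO2)[n:1][n:6]1`, one bond has to be made, N9-N1, and no bond is drawn as broken. The step drawn here, read from left to right, is a ring closure of an alpha-diazoimine to a 1,2,3-triazole. On the left, C7 carries the ester group and the diazo unit, which runs from N6, bonded to C7, out to the terminal N1, with a formal plus on N6 and a formal minus on N1. C7 is also bonded to C5, and C5 carries one hydrogen and a double bond to N9. N9 is the imine nitrogen; its other neighbour is the carbon of the dioxolane ring. The atoms thus form a chain N1, N6, C7, C5, N9, and the new bond joins its two ends. On the right, the formal charges are gone. The drawn product holds a five-membered ring with three nitrogen atoms. The ester group stays on C7 and the dioxolane ring stays on N9. N1 now has N6 and N9 as neighbours, and N9 has three neighbours: C5, N1 and the dioxolane carbon. With alternating bonds drawn in the ring, C5-C7 gains double-bond character, and N9-C5 and N6-C7 each drop to a single bond.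

For the bonds, by bond order is meant the Wiberg bond order in the IAO basis, by charge the IAO charge. For the energies, barriers are counted from the minimum at the reactant end of the path; unless something else is named they are given in electronic energy, in the gas phase, at B3LYP-D3(BJ)/def2-SVP. The bond to look at on the climb is N9-N1. In the calculation, 25% into the stretch of the path in which the bonds change, the electronic energy at B3LYP-D3(BJ)/def2-SVP in the gas phase stands at 7.6 kcal/mol above the minimum at the reactant end of the path; N9-N1 is 2.36 Å long (bond order 0.23). How high is the barrier of this step? The step has a barrier of 7.9 kcal/mol in electronic energy above the minimum at the reactant end of the path at B3LYP-D3(BJ)/def2-SVP in the gas phase. Beside it stands a barrier of 10.2 kcal/mol in electronic energy above the minimum at the reactant end of the path at ωB97M-V/def2-TZVP//B3LYP-D3(BJ)/def2-SVP in the gas phase. Where does the transition state lie? The transition state lies at 38% of the stretch of the path in which the bonds change. How far has the bond change come there? Judged by how far the bond change has come at the transition state, 24% (under 40% early, over 60% late), the transition state is early; the per cent of the stretch says where it lies on the way, which is another measure. Along the path the bonds change in one stage. At what point of the stretch is N9-N1 half changed? N9-N1 is half changed at 65% of the stretch of the path in which the bonds change. Beyond the transition state the bond to look at is again N9-N1. In the computed path, 50% into the stretch of the path in which the bonds change, the electronic energy at B3LYP-D3(BJ)/def2-SVP in the gas phase stands at 7.6 kcal/mol above the minimum at the reactant end of the path; N9-N1 is 2.07 Å long (bond order 0.45). The point at 50% of that stretch is not the path's end: its energy stands 22.3 kcal/mol above the minimum at the product end of the path. The calculation gives a reaction energy of -14.7 kcal/mol in electronic energy between the minima at the two ends of the path at B3LYP-D3(BJ)/def2-SVP in the gas phase.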